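Read the groups at the reacting atoms straight off the drawing: `[cH:9]1[cH:5][n:2][n:6][cH:10][n:11]1.C1CC1[CH:3]=[CH2:1]>>C1CC1[C@@H:3]1[C@H:5]2[CH:9]=[N:11][C@H:10]([N:6]=[N:2]2)[CH2:1]1`. As drawn, from left to right, this step is a Diels-Alder reaction of an azine with an alkene.

What sits at C5 and C10 in the azine? Each of these two ring carbons bears one hydrogen and no other group. C5 is bonded to C9 and N2, with one carbon and one nitrogen as its neighbours in the ring. C10 lies between two nitrogens, N6 and N11. C9, the third ring carbon, also bears one hydrogen and lies between C5 and N11, and N2 and N6 stand side by side. The ring has six atoms, three of them carbon and three nitrogen, and it carries no substituent at all.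

And the alkene? C1 is a methylene end with two hydrogens. C3 bears one hydrogen and a cyclopropyl group, a three-membered ring joined to C3 through one of its carbons. That ring is the same on both sides of the arrow.

Which bonds change? Two bonds form: C5-C3 is a new bond, linking the ring carbon to the alkene carbon that bears the cyclopropyl group, and C10-C1 is a new bond to the methylene end. C3-C1 drops to a single bond. In the azine ring, C5-N2, N6-C10, C9-C5 and C10-N11 each drop to a single bond, while N2-N6 and C9-N11 each rise to a double bond.

What is new in the product? It is bicyclic: C5 and C10 are now bridgeheads, each still with its hydrogen, linked by three two-atom bridges. These are the saturated C3-C1 bridge with the cyclopropyl group on C3, the nitrogen-nitrogen double bond, and the carbon-nitrogen double bond between C9 and N11.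

B3LYP-D3(BJ)/def2-SVP, gas phase, for energies, geometries and harmonic frequencies alike; in this class two molecules meet at the saddle point, and both barriers count from the separated molecules. Vibrations keep half a quantum each even at absolute zero: the zero-point energy; its change on the way to the saddle point goes into the barrier. A correction of +1.7 kcal/mol leads from 15.9 kcal/mol in electronic energy to 17.6 kcal/mol with zero-point energy. Over 223 counted reactions of the class: a median of +1.8 kcal/mol, +1.5 kcal/mol to +2.1 kcal/mol for four in five. For a further reaction of the class: its electronic barrier plus 1.8 kcal/mol, margin 0.3 kcal/mol: enough in at least four of five counted reactions. 15.9 kcal/mol plus 1.8 kcal/mol makes 17.7 kcal/mol; computed: 17.6 kcal/mol; the gap, 0.1 kcal/mol, lies inside the margin.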